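Let us start at the board by drawing the two partners, `c1ccc([N-:9][N+:5]#[CH:3])cc1` and `COC(=O)OC[C:6]#[CH:7]`. N9 carries the phenyl ring, N5 stands between N9 and C3, and C3 carries one hydrogen. On the alkyne, C7 is the terminal carbon with its hydrogen, and C6 carries a methylene group, which in turn bears the methoxycarbonyloxy group.

Here is the whole reaction as drawn: `c1ccc([N-:9][N+:5]#[CH:3])cc1.COC(=O)OC[C:6]#[CH:7]>>COC(=O)OC[c:6]1[cH:3][n:5][n:9](-c2ccccc2)[cH:7]1`. Two bonds form, C3-C6 and N9-C7, and the atoms C3, N5, N9, C7 and C6 make up a ring of five at the transition state. C3-N5 and C6-C7 are drawn triple in the partners, and both stand in the new ring of the product.

All four members share the phenyl partner and this ring closure. They differ in the group on the methylene of the alkyne: we have `[CH:7]#[C:6]COC(=O)OC`, `[CH:7]#[C:6]CC(F)(F)F`, `[CH:7]#[C:6]Cc1ncco1` and `[CH:7]#[C:6]Cc1ccoc1`. In each of them the varied group stands one atom away from C6, with the methylene between the two.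

We can sort them into two pairs. The methoxycarbonyloxy and trifluoromethyl groups are chains, while the oxazol-2-yl and 3-furyl groups are five-membered rings. The methylene is bonded to an oxygen in the methoxycarbonyloxy member and to a carbon in the other three. In the oxazol-2-yl ring, that carbon lies between nitrogen and oxygen. In the 3-furyl ring, one further carbon separates it from the oxygen.

So what do we ask? How high is each barrier, and which other quantity changes from member to member along with it?

For the energies, unless something else is named, barriers are counted from the separated molecules and given in electronic energy, in the gas phase, at ωB97M-V/def2-TZVP//B3LYP-D3(BJ)/def2-SVP. We begin with the two chain groups: the barrier in electronic energy above the separated molecules at ωB97M-V/def2-TZVP//B3LYP-D3(BJ)/def2-SVP in the gas phase for the methoxycarbonyloxy member, 7.5 kcal/mol, is lower than that for the trifluoromethyl member, 8.8 kcal/mol. Now the two ring groups: the barrier in electronic energy above the separated molecules at ωB97M-V/def2-TZVP//B3LYP-D3(BJ)/def2-SVP in the gas phase for the oxazol-2-yl member, 7.3 kcal/mol, is lower than that for the 3-furyl member, 8.4 kcal/mol. Across the four, the calculation gives a range of 1.5 kcal/mol between the lowest and the highest value of the barrier in electronic energy above the separated molecules at ωB97M-V/def2-TZVP//B3LYP-D3(BJ)/def2-SVP in the gas phase in the series.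

Does the reaction energy change along with the barrier? On the board goes a reaction energy of -113.8 kcal/mol in electronic energy between the separate, relaxed molecules of the two sides at ωB97M-V/def2-TZVP//B3LYP-D3(BJ)/def2-SVP in the gas phase for the methoxycarbonyloxy member. Beside it we write a reaction energy of -111.4 kcal/mol in electronic energy between the separate, relaxed molecules of the two sides at ωB97M-V/def2-TZVP//B3LYP-D3(BJ)/def2-SVP in the gas phase for the trifluoromethyl member. The next line carries a reaction energy of -110.6 kcal/mol in electronic energy between the separate, relaxed molecules of the two sides at ωB97M-V/def2-TZVP//B3LYP-D3(BJ)/def2-SVP in the gas phase for the oxazol-2-yl member. The last line carries a reaction energy of -109.7 kcal/mol in electronic energy between the separate, relaxed molecules of the two sides at ωB97M-V/def2-TZVP//B3LYP-D3(BJ)/def2-SVP in the gas phase for the 3-furyl member.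

Now we turn to the bonds themselves, and a word on terms comes in here: by bond order is meant the Wiberg bond order in the IAO basis, by charge the IAO charge, at B3LYP-D3(BJ)/def2-SVP. Where on the path does the saddle point lie? The transition state is early in all four members. How far have the new bonds come? For one chain group and one ring group, on average the two forming bonds stand at 16% of their change in bond order at the transition state of the methoxycarbonyloxy member, and on average the two forming bonds stand at 17% of their change in bond order at the transition state of the 3-furyl member.

Does one of the two new bonds run ahead in the ring members? At the transition state of the oxazol-2-yl member, C3-C6 and N9-C7 are about equally far along, and C3-C6 and N9-C7 are about equally far along at the transition state of the 3-furyl member.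

How evenly do the bonds change in each member? The chain groups carry a synchronicity of 0.93 at the transition state of the methoxycarbonyloxy member and a synchronicity of 0.90 at the transition state of the trifluoromethyl member. The ring groups carry a synchronicity of 0.86 at the transition state of the oxazol-2-yl member and a synchronicity of 0.89 at the transition state of the 3-furyl member.

One distance remains on our list: how long is the forming bond at the phenyl-bearing nitrogen? The optimised structures of the chain groups have N9-C7 at 2.41 Å at the transition state of the methoxycarbonyloxy member and N9-C7 at 2.43 Å at the transition state of the trifluoromethyl member. Those of the ring groups have N9-C7 at 2.47 Å at the transition state of the oxazol-2-yl member and N9-C7 at 2.45 Å at the transition state of the 3-furyl member.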